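`Cl[C:9]1=[CH:1][CH:7]=[CH:6]C1.FC(F)(F)[CH:2]=[O:8]>>FC(F)(F)[C@H:2]1[C@:9]2(Cl)C[C@@H:6]([CH:7]=[CH:1]2)[O:8]1`

`C[C:9]1=[CH:1][CH:7]=[CH:6]C1.FC(F)(F)[CH:2]=[O:8]>>C[C@@:9]12C[C@@H:6]([CH:7]=[CH:1]1)[O:8][C@H:2]2C(F)(F)F`

Taken from left to right as drawn, the one reaction is a hetero-Diels-Alder reaction of a diene with a heterodienophile and so is the other.

One change separates the two structures: the chloro member has a chlorine atom on C9 where the methyl member has a methyl group. On the left-hand side of each reaction stand two molecules. One is a five-membered carbon ring with double bonds at C9-C1 and C7-C6, linked through C1-C7, and a methylene carbon joining C6 to C9 to complete the ring. The other is trifluoroacetaldehyde, with C2 double-bonded to O8 and carrying the trifluoromethyl group. On the right-hand side stands one bicyclic molecule with C9 and C6 as bridgeheads, spanned by the methylene carbon, by C1 and C7, and by C2 and O8. Two bonds form, C9-C2 and C6-O8, and they close a six-membered ring of C9, C1, C7, C6, O8 and C2. C9-C1 drops to a single bond, C7-C6 drops to a single bond, C2-O8 drops to a single bond, and C1-C7 rises to a double bond. The changed group stands directly on C9, an atom whose bonds change, on both sides: on the left at one end of the diene, on the right at a bridgehead, attached to the carbon that carries the new bond C9-C2.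

Lower means further towards the negative; at 1.0 kcal/mol or less apart, two reaction energies are too close to call; only the medium changes; the reaction energies stay electronic and at B3LYP-D3(BJ)/def2-SVP; the four numbers rest on the structures optimised in the gas phase; either member's reaction energy is a difference between the separate, relaxed molecules of the two sides: right-hand side less left-hand side.

The chloro member has a reaction energy of -16.7 kcal/mol in the gas phase, the methyl member one of -18.2 kcal/mol; the two differ by 1.5 kcal/mol, with the methyl member the lower.

The chloro member's reaction energy in a conductor-like polarizable continuum model of acetonitrile amounts to -16.0 kcal/mol, the methyl member's to -17.2 kcal/mol: the methyl member is lower in reaction energy by 1.2 kcal/mol.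

The methyl member's reaction energy less the chloro member's equals the energy of an exchange on paper, in which the methyl member's reaction runs forwards and the chloro member's backwards.

The step from the gas phase to the conductor-like model of acetonitrile changes the reaction energy of the chloro member by +0.7 kcal/mol and that of the methyl member by +1.0 kcal/mol; the difference reads -1.5 kcal/mol in the gas phase and -1.2 kcal/mol in the conductor-like model of acetonitrile and so changes by 0.3 kcal/mol.

From 470 reactions of this class 479 pairs were formed and counted: signs aside, the median is 2.1 kcal/mol for a reaction energy's shift and 0.6 kcal/mol for a difference's change, and 1.3 kcal/mol bounds the change in eight pairs out of ten; 337 pairs can be ranked in the gas phase, and in the conductor-like model of acetonitrile the ranking is unchanged in 318, reversed in 1 and lost, as too close, in 18; this pair is part of that count.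

Looking ahead to the next pair of this class, the difference in the gas phase serves as the estimate in the conductor-like model of acetonitrile, to within 1.3 kcal/mol eight times out of ten; of the 337 ranked pairs the ranking survives in 318; one reaction energy alone shifts by 2.1 kcal/mol in the median, at least double the 0.6 kcal/mol of a difference; agreement between the two settings is counted; the accuracy of the continuum model is a separate matter.

The rule, applied to this pair, misses by 0.3 kcal/mol, within the 1.3 kcal/mol allowed; the ranking is the same both times: the methyl member lies lower in the gas phase and in the conductor-like model of acetonitrile.

How often such an estimate holds was counted on some computed cases of the class; for further cases it may hold less often.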